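`C1CCC([NH2+:7][BH3-:1])C1.[CH2:4]=[O:5]`

A cyclopentyl group sits on the nitrogen N7 of `[BH3-:1][NH2+:7]C1CCCC1`, next to the boron B1, and two hydrogens sit on the carbon C4 of the formaldehyde `C=O`. The reaction as drawn is `C1CCC([NH2+:7][BH3-:1])C1.[CH2:4]=[O:5]>>C1CCC([NH:7][BH2:1])C1.[CH3:4][OH:5]`. The step drawn here, read from left to right, is a transfer of two hydrogens from an amine borane to a carbonyl group. Besides the ring carbon and B1, N7 bears two hydrogens, one of them H7, and a formal positive charge; B1 bears three hydrogens, one of them H1, and a formal negative charge. C4 is double-bonded to O5, which carries no substituent. The hydrogen H1 passes from B1 to C4: B1-H1 breaks and H1-C4 forms. The hydrogen H7 passes from N7 to O5: H7-N7 breaks and H7-O5 forms. C4-O5 drops to a single bond in the methanol `CO`. In `[BH2:1][NH:7]C1CCCC1`, N7 carries one hydrogen and B1 two, and neither atom bears a formal charge. The barriers told here are electronic energies, all at B3LYP-D3(BJ)/def2-SVP; the zero of every barrier is the separated molecules; nothing was optimised in a solvent model: the gas-phase geometries are kept, and the energy in such a model is computed on them as they are. This step's barrier stands at 4.0 kcal/mol in a conductor-like polarizable continuum model of acetonitrile and at 4.8 kcal/mol in the SMD (solvation model based on density) continuum model of acetonitrile: a change of +0.8 kcal/mol. In the class as counted, 292 steps, the shift of the barrier has +1.4 kcal/mol as its median and +1.1 kcal/mol to +1.6 kcal/mol as the span of eight in ten; this step, itself counted, lies below that span. Where a further step of this class comes in, the class's rule gives that step's barrier in the SMD model of acetonitrile as the one in the conductor-like model of acetonitrile plus 1.4 kcal/mol, in most cases within 0.3 kcal/mol, the span's greatest distance from the median; that margin is on the change of model alone. With this step's own numbers the rule reads 4.0 kcal/mol plus 1.4 kcal/mol, or 5.4 kcal/mol, beside 4.8 kcal/mol computed in the SMD model of acetonitrile; the gap, 0.6 kcal/mol, lies outside the margin; with nothing added the gap would be 0.8 kcal/mol.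

How often such an estimate holds was counted on some computed cases of the class; for further cases it may hold less often.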